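In the step `C[C:1]1=[C:8](c2ccc(Br)cc2)[O:5][C:7](=[O:2])[C:3]1=[O:6]>>C[C:1]([C:8](c1ccc(Br)cc1)=[O:5])=[C:3]=[O:6].[C-:7]#[O+:2]`, a methyl group sits on C1 and a para-bromophenyl group on C8, and these two carbons share the carbon-carbon double bond of the ring. As drawn, from left to right, this step is a loss of carbon monoxide from a furan-2,3-dione to an alpha-oxoketene. The reactant `C[C:1]1=[C:8](c2ccc(Br)cc2)[O:5][C:7](=[O:2])[C:3]1=[O:6]` is a five-membered ring of four carbons and one oxygen, running C1, C8, O5, C7, C3 and back to C1. The ring oxygen O5 joins C8 to the carbonyl carbon C7, which bears O2. C7 is bonded directly to C3, a carbonyl carbon bearing O6, and C3 is bonded to C1. The two carbonyl groups stand on neighbouring ring atoms. Two bonds break, O5-C7 and C7-C3, and these are the two ring bonds of C7. C7 and O2 come away as carbon monoxide `[C-:7]#[O+:2]`: C7-O2 rises to a triple bond, with a formal negative charge on C7 and a formal positive charge on O2. The ring is gone in the open-chain product `C[C:1](=[C:3]=[O:6])[C:8](=[O:5])c1ccc(Br)cc1`, where C8-O5 rises to a double bond and C8 bears the ketone oxygen O5 beside its aryl group. C1-C8 drops to a single bond, and C3-C1 rises to a double bond. C1 now bears the methyl group, the ketone carbon C8 and the double bond to C3, and C3, bonded to C1 and O6 alone, is the central carbon of a ketene. Barriers from the reactant at its lowest located minimum, in electronic energy, in the gas phase, on geometries optimised at B3LYP-D3(BJ)/def2-SVP. 34.4 kcal/mol at M06-2X/def2-TZVP, 33.0 kcal/mol at ωB97M-V/def2-TZVP: this step's barrier moves by -1.4 kcal/mol between the two. In its class, 334 steps computed alike, the same change comes to -1.2 kcal/mol in the median and to between -1.5 kcal/mol and -0.4 kcal/mol in eight of ten: this step lies inside that span. The barrier at ωB97M-V/def2-TZVP of a next step computed alike is estimated by its barrier at M06-2X/def2-TZVP with the class's median added, give or take 0.8 kcal/mol: in the class itself that held for eight of ten or more of the steps. If nothing is added, this step's barrier at M06-2X/def2-TZVP is 1.4 kcal/mol off the one at ωB97M-V/def2-TZVP; adding the median gives 33.2 kcal/mol and leaves 0.2 kcal/mol: within the allowance. The 334 steps counted include this step.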